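Question: which bonds change when the two partners of this step meet, and how high is its barrier?

In `C1CC([CH:1]=[CH2:9])C1` a cyclobutyl group sits on C1. C1 carries one hydrogen and is doubly bonded to C9, a methylene end with two hydrogens and no substituent. The ring on C1 has four carbons, and its bonds stay as drawn on both sides of the arrow.

In `[CH:2]#[N+:6][NH-:5]` three atoms stand in a row. C2 stands at one end, carries one hydrogen and is triply bonded to N6. N6 stands in the middle, bears no hydrogen and carries a formal positive charge. N5 stands at the other end and carries one hydrogen and a formal negative charge. The two formal charges cancel, so this partner is neutral overall, and no further group sits on the chain.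

The reaction as drawn is `[CH:2]#[N+:6][NH-:5].C1CC([CH:1]=[CH2:9])C1>>C1CC([C@@H:1]2[NH:5][N:6]=[CH:2][CH2:9]2)C1`.

Reading across the arrow, the carbon end of the chain meets the methylene end of the double bond, and the nitrogen end meets the carbon that bears the cyclobutyl group. The product contains a ring made of C1, N5, N6, C2 and C9. The cyclobutyl group stays on C1, which now has N5 and C9 as ring neighbours and is a stereocentre as drawn. N5 keeps its hydrogen and C2 keeps its hydrogen. C9 is now a methylene group between C1 and C2. Both formal charges are gone from the product as drawn. There is one step and one saddle point between the two sides, and at the transition state the reacting atoms form a ring of five atoms.

Each number in a solvent rests on single points at the gas-phase geometries, in electronic energy at B3LYP-D3(BJ)/def2-SVP, and is set against the gas phase; the barrier is counted from the complex of the two partners; up to 0.5 kcal/mol counts as about the same.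

For this step the calculation finds a barrier of 9.9 kcal/mol in the gas phase.

For acetonitrile, the conductor-like model raises the barrier by 0.8 kcal/mol; SMD raises it by 0.3 kcal/mol: the second counts as about the same as in the gas phase.

For toluene, the conductor-like model raises the barrier by 0.5 kcal/mol; SMD leaves it unchanged to the tenth of a kcal/mol: both count as about the same as in the gas phase.

In the conductor-like model the barrier comes out about the same in acetonitrile and in toluene: 0.3 kcal/mol apart.

The charges are IAO charges.

The labelled atoms are C1 and C9 of the alkene and C2, N6 and N5 of the three-atom chain; at them C2-C9 and N5-C1 form, C9-C1 drops to a single bond and C2-N6 drops to a double bond.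

Signs aside, the labelled atoms bear 0.22 e less charge at the transition state than at the reactant end of the path.

Of every 100 steps computed alike whose labelled atoms bear over 0.10 e less charge, signs aside, at the transition state, acetonitrile in the conductor-like model lowers the barrier in 31, leaves it about the same in 36 and raises it in 33: this step is one of the 33 with the higher barrier; in SMD acetonitrile leaves this step's barrier about the same.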